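In `CC[n:9]1[n:2][c:6](-c2ncco2)[o:8][c:4]1=O` an ethyl group sits on N9, bound through its methylene carbon, and an oxazole ring sits on C6, bound through the carbon that lies between the nitrogen and the oxygen of that ring. N9 and C6 are members of a five-membered ring that runs from N9 through N2, C6, O8 and C4 back to N9. N2 and O8 carry no substituent: N2 stands between the two substituted ring atoms, and O8 links C6 to C4. C4 bears a carbonyl oxygen outside the ring. Two bonds of the ring break in this reaction, C6-O8 and N9-C4, and these two cuts divide the ring into two fragments. One fragment holds C4, O8 and the carbonyl oxygen and leaves as carbon dioxide, `O=[C:4]=[O:8]`, in which C4 now bears two double bonds to oxygen. The other fragment is the open chain `CC[N-:9][N+:2]#[C:6]c1ncco1`, in which C6 and N2 are joined by a triple bond, N2 bears a formal positive charge and N9 a formal negative charge.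

This reaction's class has a card (a summary in numbers, counted over reactions of one class), which rests on 47 reactions of our own computing; each is, as drawn, a loss of carbon dioxide from a 1,3,4-oxadiazol-2(3H)-one to a nitrile imine; all of them start from a 3-methyl-1,3,4-oxadiazol-2-one with an aryl or hetaryl group at position 5, a 3-ethyl-1,3,4-oxadiazol-2-one with an aryl or hetaryl group at position 5, or a 5-methyl-1,3,4-oxadiazol-2-one with an aryl or hetaryl group on nitrogen 3. Measured from the minimum at the reactant end of the path, every barrier here is an electronic energy at ωB97M-V/def2-TZVP//B3LYP-D3(BJ)/def2-SVP in the gas phase. From 58.5 kcal/mol to 62.3 kcal/mol run the middle eight tenths of the card's barriers; the median of all is 60.2 kcal/mol. Estimating each member by the median of all the others gives a mean absolute error of 1.3 kcal/mol, and 79% of the members come out within two kcal/mol. For this reaction the estimate, the median of the other members, is 60.1 kcal/mol. The calculation on this reaction itself puts the barrier at 62.2 kcal/mol. Held against the range that eight in ten of the card's barriers fill, this barrier lies at its upper edge, within 0.1 kcal/mol of that end. By 2.1 kcal/mol the estimate is too low: a miss larger than the card's mean error, 1.3 kcal/mol. At the saddle point, the card has C6-O8 between 2.28 Å and 2.48 Å in eight of ten reactions and estimates 2.46 Å; calculated: 2.42 Å; the card has N9-C4 between 1.66 Å and 1.77 Å in eight of ten reactions and estimates 1.68 Å; calculated: 1.71 Å.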